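Look at what sits on each reacting atom before anything else. The azide `N#CC[N:1]=[N+:5]=[N-:3]` has three nitrogens in a row: N1 carries the cyanomethyl arm, N5 is the middle nitrogen, and N3 is the bare end. The alkyne `COC(=O)c1ccc([C:2]#[CH:6])cc1` has two carbons in its triple bond: C2 carries the benzene ring with the methyl ester para to it, and C6 carries a hydrogen.

Both ends of the azide have to bond to the alkyne, and that can be done in two ways. Either way the product holds a five-membered ring of three nitrogens and two carbons. In `N#CC[N:1]=[N+:5]=[N-:3].COC(=O)c1ccc([C:2]#[CH:6])cc1>>COC(=O)c1ccc(-[c:2]2[n:3][n:5][n:1](CC#N)[cH:6]2)cc1`, N1-C6 and N3-C2 form, and the aryl ring ends up on the carbon beside N3; this is the substituted carbon at terminal nitrogen path. In `N#CC[N:1]=[N+:5]=[N-:3].COC(=O)c1ccc([C:2]#[CH:6])cc1>>COC(=O)c1ccc(-[c:2]2[n:1](CC#N)[n:5][n:3][cH:6]2)cc1`, N1-C2 and N3-C6 form, and the aryl ring and the cyanomethyl arm end up on neighbouring ring atoms; this is the substituted carbon at substituted nitrogen path. The practical question is how high each barrier is.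

The forecaster reasoned that the ester-bearing ring would pull electrons from the alkyne and leave it somewhat electron-poor. The forecaster reasoned that the main orbital contact should then be the filled orbital of the azide with the empty orbital of the alkyne. It reasoned that the filled orbital would be weighted toward N1 and the empty one toward C6. The forecaster thought that N1 should meet C6 and that N3 should meet C2. The forecaster argued that an aryl ring next to bare N3 would stay clear of the cyanomethyl arm on N1. It argued that the rival path would bring the ring and the arm close in the transition structure and would raise that barrier. The forecaster expected that the substituted carbon at terminal nitrogen path would have the lower barrier, and it guessed a figure for the gap between the two paths.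

Unless something else is named, an energy here is an electronic energy at ωB97M-V/def2-TZVP on geometries from B3LYP-D3(BJ)/def2-SVP in the gas phase and a barrier is counted from the separated molecules. The blind forecast that the substituted carbon at terminal nitrogen path would have the lower barrier does not hold: the barrier in electronic energy above the separated molecules at ωB97M-V/def2-TZVP//B3LYP-D3(BJ)/def2-SVP in the gas phase on the substituted carbon at substituted nitrogen path, 17.3 kcal/mol, is lower than that on the substituted carbon at terminal nitrogen path, 19.7 kcal/mol. On the size of the gap, the blind forecast of 1.5 kcal/mol for the gap by which the substituted carbon at terminal nitrogen path would lie below the other, both barriers taken in electronic energy above the separated molecules at ωB97M-V/def2-TZVP//B3LYP-D3(BJ)/def2-SVP in the gas phase, came out 3.9 kcal/mol too large. Put as a single figure, the barrier in electronic energy above the separated molecules at ωB97M-V/def2-TZVP//B3LYP-D3(BJ)/def2-SVP in the gas phase of the substituted carbon at terminal nitrogen path lies 2.4 kcal/mol above that of the substituted carbon at substituted nitrogen path. In the calculation, the substituted carbon at substituted nitrogen path is favoured over the substituted carbon at terminal nitrogen path, of the paths computed.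

Now the transition states themselves. Bond orders are Wiberg bond orders in the IAO basis, at B3LYP-D3(BJ)/def2-SVP. The saddle point where N1 meets C6 has N1-C6 at 2.15 Å and N3-C2 at 2.26 Å at the transition state of the substituted carbon at terminal nitrogen path, with a synchronicity of 0.93 at the transition state of the substituted carbon at terminal nitrogen path. At the transition state of the substituted carbon at terminal nitrogen path, N1-C6 and N3-C2 are about equally far along. The rival saddle point has N1-C2 at 2.25 Å and N3-C6 at 2.11 Å at the transition state of the substituted carbon at substituted nitrogen path, with a synchronicity of 0.88 at the transition state of the substituted carbon at substituted nitrogen path. How far have the new bonds come on each side? The transition state is early in both paths, and the mean share of their change in bond order that the two forming bonds have made at the transition state of the substituted carbon at substituted nitrogen path, 22%, and that at the transition state of the substituted carbon at terminal nitrogen path, 21%, are about the same.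

Beyond the saddle points stand the two products. The ring with the aryl group beside N3 comes with a reaction energy on the substituted carbon at terminal nitrogen path of -74.2 kcal/mol in electronic energy between the separate, relaxed molecules of the two sides at ωB97M-V/def2-TZVP//B3LYP-D3(BJ)/def2-SVP in the gas phase. The ring with the aryl group and the cyanomethyl arm on neighbouring atoms comes with a reaction energy on the substituted carbon at substituted nitrogen path of -73.2 kcal/mol in electronic energy between the separate, relaxed molecules of the two sides at ωB97M-V/def2-TZVP//B3LYP-D3(BJ)/def2-SVP in the gas phase. As a second look at the two barriers, the barrier in electronic energy above the separated molecules at B3LYP-D3(BJ)/def2-SVP in the gas phase on the substituted carbon at substituted nitrogen path, 11.4 kcal/mol, is lower than that on the substituted carbon at terminal nitrogen path, 14.3 kcal/mol.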